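What was the forecaster's first thought on seeing this step, `C/[N:3]=[CH:8]/[C:5](C1CCC1)=[N+:9]=[N-:4]>>C[n:3]1[cH:8][c:5](C2CCC2)[n:9][n:4]1`? As drawn, from left to right, this step is a ring closure of an alpha-diazoimine to a 1,2,3-triazole. The forecaster pictured the lone pair on N3 as the thing that would reach for N4.

Before you follow that thought, read the drawing for yourself. Start at the methyl group. It sits on N3, N3 is double-bonded to C8, and C8 is joined to C5. C5 bears the cyclobutyl group and the diazo unit, with N9 in the middle and N4 at the end. N9 carries the formal positive charge and N4 the formal negative one. On the right, N3 and N4 are bonded, so a five-membered ring closes through N3, C8, C5, N9 and N4. N3-N4 is the one bond that forms.

How hard should that closure be? The forecaster reasoned that the methyl group and C5 stood on opposite sides of the imine double bond. It reasoned that the lone pair on N3 would then point toward the side of the diazo group. A rotation about C8-C5 should bring the two ends within reach, with no inversion at N3 needed. The forecaster concluded that this readiness would keep the barrier down. The forecaster argued that the cost would lie in bending the diazo unit and disturbing its conjugation.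

And where should the transition state lie along the path? The forecaster judged that forming the triazole would release a great deal of energy. It concluded that the transition state should be early, with the chain still close to planar and the diazo unit only partly bent. The new bond should then stand at a distance well beyond its final length, and the forecaster expected the energy of ring formation to be not yet felt there. From all this it inferred one figure for the barrier and one for the N3-N4 distance.

Now turn to the calculation. What kind of path do you get? The path runs in one stage. You need the ground rules before any energy: the level is ωB97M-V/def2-TZVP//B3LYP-D3(BJ)/def2-SVP in the gas phase and the energies are given in electronic energy with zero-point energy, unless something else is named; a barrier is counted from the minimum at the reactant end of the path.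

How high is the climb from the open chain? The calculation gives a barrier of 9.1 kcal/mol in electronic energy with zero-point energy above the minimum at the reactant end of the path at ωB97M-V/def2-TZVP//B3LYP-D3(BJ)/def2-SVP in the gas phase. The blind forecast of 17.0 kcal/mol for the barrier in electronic energy with zero-point energy above the minimum at the reactant end of the path at ωB97M-V/def2-TZVP//B3LYP-D3(BJ)/def2-SVP in the gas phase was 7.9 kcal/mol too high.

And the step as a whole? Next comes a -26.7 kcal/mol reaction energy in electronic energy with zero-point energy between the minima at the two ends of the path at ωB97M-V/def2-TZVP//B3LYP-D3(BJ)/def2-SVP in the gas phase.

Now look at the top of the climb. The transition state carries a single imaginary frequency of 194i cm-1. What about the forming bond? The optimised structure has an N3-N4 distance of 2.29 Å at the transition state, set beside an N3-N4 distance of 1.34 Å at the product end of the path. The blind forecast of 2.15 Å for N3-N4 at the transition state was 0.14 Å too short, which counts as a hit.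

To follow the electrons you need one more convention: the charges are IAO charges and the bond orders are of Wiberg's kind, in the IAO basis, at B3LYP-D3(BJ)/def2-SVP. Take the two nitrogens at the ends of the chain. The open chain has a charge of -0.30 e on N3 at the reactant end of the path, and then comes a charge of -0.27 e on N3 at the transition state. At the other end you find a charge of -0.10 e on N4 at the reactant end of the path, and then a charge of -0.05 e on N4 at the transition state.

How far have the bonds come? You read a bond order of 0.31 for N3-N4, a bond order of 1.18 for C8-C5 and a bond order of 1.73 for N3-C8. Beside these stands a bond order of 2.21 for N9-N4. N3-N4 stands at 20% of its change in bond order. The blind forecast that the transition state would be early holds: this is an early transition state.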